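The reactant `[H]/N=C1/CNC(O)=C1N` is a five-membered ring, drawn with its labels as `[H]/N=[C:1]1/C[NH:7][C:6](O)=[C:8]1N`. C1 carries the exocyclic imine nitrogen and is bonded within the ring to a methylene carbon and to C8. C8 bears an amino group and is joined to C6 by a double bond. C6 bears a hydroxyl group and is bonded to the ring nitrogen N7, which holds one hydrogen and is attached on its other side to the same methylene carbon. The products are the three-membered ring `[H]/N=[C:1]1/C[NH:7]1` and the open fragment `N[C:8]#[C:6]O`. To reach them, C8-C1 breaks and N7-C6 breaks, which frees the two-carbon unit together with its amino and hydroxyl groups. N7-C1 forms, so N7, the methylene carbon and C1 make up the small ring, which keeps the imine group on C1. C6-C8, drawn double in the reactant, is drawn as a triple bond in the fragment. At the saddle point the reacting atoms C1, N7, C6 and C8 form a ring of four atoms. How high is the barrier for exchanging these bonds in one step, and by how much does the number move when the level is changed while the structures are kept? For what comes next, energies are given in electronic energy at B3LYP-D3(BJ)/def2-SVP in the gas phase, unless something else is named, and a barrier is counted from the minimum at the reactant end of the path. The calculation gives a 119.5 kcal/mol barrier in electronic energy above the minimum at the reactant end of the path at B3LYP-D3(BJ)/def2-SVP in the gas phase, and beside it stands an 88.0 kcal/mol reaction energy in electronic energy between the minima at the two ends of the path at B3LYP-D3(BJ)/def2-SVP in the gas phase. The dispersion term is taken away next, with the basis set kept: set against B3LYP-D3(BJ)/def2-SVP, B3LYP/def2-SVP//B3LYP-D3(BJ)/def2-SVP moves the barrier, counted from the minimum at the reactant end of the path, by 0.2 kcal/mol, which counts as about the same, both in electronic energy in the gas phase. The reaction energy of this step is then obtained as an 85.1 kcal/mol reaction energy in electronic energy between the minima at the two ends of the path at B3LYP/def2-SVP//B3LYP-D3(BJ)/def2-SVP in the gas phase. Two further levels remain. For one of them, set against B3LYP-D3(BJ)/def2-SVP, M06-2X/def2-TZVP//B3LYP-D3(BJ)/def2-SVP raises the barrier, counted from the minimum at the reactant end of the path, by 4.4 kcal/mol, both in electronic energy in the gas phase, and the calculation gives an 83.9 kcal/mol reaction energy in electronic energy between the minima at the two ends of the path at M06-2X/def2-TZVP//B3LYP-D3(BJ)/def2-SVP in the gas phase. For the other, set against B3LYP-D3(BJ)/def2-SVP, ωB97M-V/def2-TZVP//B3LYP-D3(BJ)/def2-SVP raises the barrier, counted from the minimum at the reactant end of the path, by 2.8 kcal/mol, both in electronic energy in the gas phase, and the products are placed by an 88.2 kcal/mol reaction energy in electronic energy between the minima at the two ends of the path at ωB97M-V/def2-TZVP//B3LYP-D3(BJ)/def2-SVP in the gas phase. Set side by side, with the saddle point and the minima on both sides kept as optimised at B3LYP-D3(BJ)/def2-SVP, the barrier in electronic energy above the minimum at the reactant end of the path in the gas phase comes to 119.5 kcal/mol at B3LYP-D3(BJ)/def2-SVP, 119.3 kcal/mol at B3LYP/def2-SVP, 123.9 kcal/mol at M06-2X/def2-TZVP and 122.2 kcal/mol at ωB97M-V/def2-TZVP.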